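`[CH:8]#[CH:9].C1COC([S:2][OH:5])O1>>C1COC([S@:2]([CH:9]=[CH2:8])=[O:5])O1`

`[CH:8]#[CH:9].C1CC([S:2][OH:5])C1>>C1CC([S@:2]([CH:9]=[CH2:8])=[O:5])C1`

Read from left to right, both reactions drawn here are of one class: each is a syn addition of a sulfenic acid to an alkyne over five centres, giving the vinyl sulfoxide.

The one change between the two structures is the group on S2: a 1,3-dioxolan-2-yl group in the 1,3-dioxolan-2-yl member, a cyclobutyl group in the cyclobutyl member. The 1,3-dioxolan-2-yl ring has five members, three carbons and two oxygens, and is attached through the carbon between the two oxygens; the cyclobutyl ring has four members, all carbon. In each reaction the partners are acetylene, with carbons C8 and C9, and a sulfenic acid, in which S2 bears the ring group and O5, and O5 bears H5. In both reactions C8-H5 and C9-S2 form, and O5-H5 breaks. C8-C9, a triple bond in acetylene, is a double bond in the product, and S2-O5 goes from a single to a double bond. The changed group sits directly on S2, an atom that gains a bond. Each product is a vinyl sulfoxide, with O5, the ring group and the vinyl group of C9 and C8 on S2.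

At 1.0 kcal/mol or less a gap counts as too close to call; both members' barriers are counted from the separated molecules; the kind of energy and the level stay the same throughout: electronic energy, at B3LYP-D3(BJ)/def2-SVP; both media are asked on one set of geometries, optimised in the gas phase.

In the gas phase one finds a barrier of 8.9 kcal/mol for the 1,3-dioxolan-2-yl member and of 7.5 kcal/mol for the cyclobutyl member; the cyclobutyl member's is the lower by 1.4 kcal/mol.

The barriers in a conductor-like polarizable continuum model of acetonitrile are 11.6 kcal/mol for the 1,3-dioxolan-2-yl member and 10.8 kcal/mol for the cyclobutyl member; the gap, 0.8 kcal/mol, is too close to call.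

The 1,3-dioxolan-2-yl member's barrier moves by +2.7 kcal/mol from the gas phase to the conductor-like model of acetonitrile, the cyclobutyl member's by +3.3 kcal/mol: the gap (the cyclobutyl member's barrier less the 1,3-dioxolan-2-yl member's) goes from -1.4 kcal/mol to -0.8 kcal/mol and so moves by 0.6 kcal/mol.

Taking the counted pairs of the class together, 212 pairs of 169 reactions, a barrier's move has a median size of 2.8 kcal/mol, a gap's move one of 0.3 kcal/mol, and eight of ten gaps move by no more than 0.8 kcal/mol; among the 99 pairs with a called gap in the gas phase the order is the same in the conductor-like model of acetonitrile for 84, the other way round for none and too close to call for 15; this pair is among those counted.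

If a further pair of this class is in question, take the gap in the gas phase as the estimate of the gap in the conductor-like model of acetonitrile, usually to within 0.8 kcal/mol; a single barrier is another matter: its median move, 2.8 kcal/mol, is at least twice the gap's, 0.3 kcal/mol; how true the continuum model is lies outside these numbers.

For this pair the gap's move is 0.6 kcal/mol: within the 0.8 kcal/mol of eight in ten; the cyclobutyl member has the lower barrier in the gas phase; in the conductor-like model of acetonitrile the two are too close to call.

How often such an estimate holds was counted on some computed cases of the class; for further cases it may hold less often.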